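Start with the ring of five reacting atoms at the saddle point, and take its members from the reaction as drawn: `[N-:5]=[N+:8]=[O:7].CC(=O)OC[CH:1]=[C:3](C)C>>CC(=O)OC[C@H:1]1[N:5]=[N:8][O:7][C:3]1(C)C`. As drawn, from left to right, this step is a 1,3-dipolar cycloaddition of nitrous oxide to an alkene.

Which atoms make up that ring? Three come from `[N-:5]=[N+:8]=[O:7]`: N5, N8 and O7. The other two come from the alkene `CC(=O)OC[CH:1]=[C:3](C)C`: C1 and C3. You can read the three-atom partner as a chain with N8 in the middle and N5 and O7 at its ends. It is drawn with a negative formal charge on N5 and a positive formal charge on N8, and it carries no substituent at all.

Now turn to the alkene. Its double bond joins C1 to C3. What does each of these carbons bear? C3 bears two methyl groups and no hydrogen. C1 bears one hydrogen and a methylene group, and the methylene carbon is bonded to the oxygen of an acetate ester. The ester group therefore stands next to C1 with that methylene group between them, while the two methyl groups stand directly on C3.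

Which bonds form? Two of them: O7-C3 forms, and N5-C1 forms. Check this against the product, `CC(=O)OC[C@H:1]1[N:5]=[N:8][O:7][C:3]1(C)C`. You will find O7 on the carbon with the two methyl groups, and N5 on the carbon with the hydrogen and the methylene group. What happens to the bonds already there? As drawn, none of them breaks. O7-N8 drops to a single bond, and C3-C1 drops to a single bond. N5-N8 is drawn as a double bond in both structures.

Look once more at the drawn product. The formal charges of the three-atom partner are gone, and the five reacting atoms are now joined in a closed ring. C3 is bonded to O7, C1 and its two methyl groups. C1 is bonded to N5, C3, its hydrogen and the methylene group, and it is drawn with one defined configuration. The acetate ester is drawn unchanged.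

How far have the two new bonds come at the saddle point, and where does this step stand among its like?

Energies are electronic, at B3LYP-D3(BJ)/def2-SVP in the gas phase, counted from the complex of the two partners; how far a bond has come means the share made of its change in Wiberg bond order between the path's two ends. This step's barrier is 29.9 kcal/mol and its reaction energy -0.9 kcal/mol. The saddle point in numbers: O7-C3 2.13 Å (bond order 0.30) and N5-C1 2.02 Å (bond order 0.44). There the two forming bonds have come 39% of their way on the mean; in its class, 71 steps computed alike, the median is 42% and eight of ten lie between 39% and 46%: this step lies at the lower edge of that span, within a point of its end. Halved at the median of their reaction energies, +0.9 kcal/mol, these steps show a median of 40% at the saddle points of the half with the lower reaction energies and of 44% in the other half: in this class the bonds have come less far at the saddle points of the steps with the lower reaction energies; this step is of the half with the lower reaction energies. Three classes computed alike, in the order of their median reaction energies, each with that median and with the median of how far the bonds have come at its saddle points: a Curtius rearrangement, 165 steps: -47.7 kcal/mol, 35%; a 1,3-dipolar cycloaddition of a nitrone to an alkene, 415 steps: -20.9 kcal/mol, 39%; this step's class, 71 steps: +0.9 kcal/mol, 42%. In this step's class the bonds have come within 4 points of the class's median in eight of ten or more of the steps: so much to allow for on a next step of the class; less far the lower that next step's reaction energy. At the more reliable ωB97M-V/def2-TZVP the median reaction energy for this step's class would be about -5 kcal/mol in place of +0.9 kcal/mol, so over half of the steps counted for it are downhill, not uphill. At ωB97M-V/def2-TZVP the median reaction energy for the Curtius rearrangement would be about -56 kcal/mol in place of -47.7 kcal/mol.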